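`C1CO[B:8]([CH2:7][C:5](C2OCCO2)=[O:2])OC1`

Look at the boron atom first. B8 stands in a ring between two oxygens, and its third bond goes to the methylene carbon C7. Next to C7 you find the carbonyl carbon C5, which is double-bonded to the oxygen O2 and carries a ring with two oxygens as its other substituent. Here is the step as drawn: `C1CO[B:8]([CH2:7][C:5](C2OCCO2)=[O:2])OC1>>C1CO[B:8]([O:2][C:5](C2OCCO2)=[CH2:7])OC1`. The step drawn here, read from left to right, is a 1,3-shift of boron from carbon to oxygen in an alpha-boryl ketone. Which bonds must change? Compare the two sides and you see that B8-O2 forms and B8-C7 breaks. C7-C5 rises to a double bond, and C5-O2 drops to a single bond.

What might you expect from these structures alone? The forecaster reasoned that the carbonyl oxygen O2 would donate into the empty orbital on B8. It expected B8-O2 to form ahead of the loss of B8-C7. The forecaster pictured a path in two stages through a single transition state. The forecaster argued that the new boron-oxygen bond should make the product clearly lower in energy, and that the transition state should then lie midway between the two ends. The forecaster expected the ring oxygens on B8 to push the barrier up by damping its acidity, and it expected the donor in the same molecule to hold the barrier down.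

Now let us walk along the path, from the reactant end toward the product end. Here the level is B3LYP-D3(BJ)/def2-SVP in the gas phase, energies are told in electronic energy and a barrier is measured from the minimum at the reactant end of the path, save where something else is named. The bond orders are of Wiberg's kind, in the IAO basis. Keep your eye on B8-O2 and B8-C7: at 3% of the stretch of the path in which the bonds change, the electronic energy at B3LYP-D3(BJ)/def2-SVP in the gas phase is 14.2 kcal/mol above the minimum at the reactant end of the path, with B8-O2 at 2.22 Å (bond order 0.11), B8-C7 at 1.60 Å (0.89).

Where does the transition state lie? The transition state is reached at 48% of the stretch of the path in which the bonds change. As for where it stands between the two ends, the blind forecast that the transition state would be central holds: at the transition state the two forming and breaking bonds stand, on average, at 53% of their change in bond order; under 40% counts as early and over 60% as late, so it is central; the per cent of the stretch measures something else, the place on the way.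

How high is the climb? The calculation gives a 30.0 kcal/mol barrier in electronic energy above the minimum at the reactant end of the path at ωB97M-V/def2-TZVP//B3LYP-D3(BJ)/def2-SVP in the gas phase. Beside it stands a 32.1 kcal/mol barrier in electronic energy above the minimum at the reactant end of the path at B3LYP-D3(BJ)/def2-SVP in the gas phase. The blind forecast of 22.0 kcal/mol for the barrier in electronic energy above the minimum at the reactant end of the path at B3LYP-D3(BJ)/def2-SVP in the gas phase turned out 10.1 kcal/mol too low.

Do the two boron bonds change together or one after the other? B8-O2 has made half of its change by 40% of the stretch of the path in which the bonds change, and B8-C7 has made half of its change by 51% of that stretch. At the transition state, B8-C7 is less advanced than B8-O2. The blind forecast that B8-O2 would change before B8-C7 along the path has the numbers leaning for it: they put B8-O2 ahead, though not by enough on every measure for a firm call. On the shape of the path, the forecast that the path would run in two stages does not hold: the path runs in one stage.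

What do B8-O2 and B8-C7 look like further on? At 74% of the stretch of the path in which the bonds change, the electronic energy at B3LYP-D3(BJ)/def2-SVP in the gas phase is 21.1 kcal/mol above the minimum at the reactant end of the path, with B8-O2 at 1.43 Å (bond order 0.88), B8-C7 at 2.25 Å (0.13). The path goes on beyond the point at 74% of that stretch: the energy there is still 33.2 kcal/mol above the minimum at the product end of the path. The step comes out with a -12.1 kcal/mol reaction energy in electronic energy between the minima at the two ends of the path at B3LYP-D3(BJ)/def2-SVP in the gas phase.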